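What sits on the reacting atoms? The step as drawn is `N#C[C:2]1=[C:3](Oc2ccccc2)[C@H:8]2O[C@@H:7]1[CH:6]=[CH:9]2>>N#C[C:2]#[C:3]Oc1ccccc1.o1[cH:8][cH:9][cH:6][cH:7]1`. In the reactant `N#C[C:2]1=[C:3](Oc2ccccc2)[C@@H:8]2[CH:9]=[CH:6][C@H:7]1O2` a cyano group stands on C2 and a phenoxy group, joined through its oxygen, stands on C3, and these two carbons share a double bond. C7 and C8 are the bridgehead carbons: each carries one hydrogen and each is bonded to the bridging oxygen. C6 and C9 each carry one hydrogen and share the other ring double bond of the bicycle.

The step drawn here, read from left to right, is a retro-Diels-Alder loss of an alkyne from a 7-oxanorbornadiene to a furan.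

How are these atoms linked in the reactant? Six carbons form a ring, running C2, C3, C8, C9, C6, C7 and back to C2. The oxygen bridges C7 and C8, so the bicycle also holds two five-membered rings that share this oxygen, one through C2 and C3, the other through C6 and C9.

Which bonds are lost? Two: C8-C3 breaks and C7-C2 breaks, both in the same step. The oxygen keeps its bonds to C7 and C8. No pair of atoms that stands apart in the reactant ends up bonded, and the other changes are changes of bond order.

What is new in the products? The bicycle comes apart into two molecules. In `N#C[C:2]#[C:3]Oc1ccccc1` C2-C3 is a triple bond, between the carbon with the cyano group and the carbon with the phenoxy group. In the furan `[cH:6]1[cH:9][cH:8]o[cH:7]1` the oxygen and C6, C7, C8 and C9 make up a five-membered ring. There C8-C9 and C6-C7 gain double-bond character, and C9-C6 drops to a single bond.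

Geometries from B3LYP-D3(BJ)/def2-SVP; on them electronic energies in the gas phase, barriers from the reactant at its lowest located minimum. Between M06-2X/def2-TZVP and ωB97M-V/def2-TZVP this step's barrier moves by +5.6 kcal/mol: from 40.0 kcal/mol to 45.6 kcal/mol. Of its class 193 steps are computed alike: for them that move has a median of +3.8 kcal/mol, and eight of ten lie between +3.3 kcal/mol and +4.4 kcal/mol: this step lies over the upper end of that span. The barrier at M06-2X/def2-TZVP with the class's median added came within 0.6 kcal/mol of the barrier at ωB97M-V/def2-TZVP in eight of ten or more of these steps: allow for as much on a next step of the class. This step's own sum, 43.8 kcal/mol, misses its barrier at ωB97M-V/def2-TZVP by 1.8 kcal/mol: more than the allowance; with nothing added the two barriers lie 5.6 kcal/mol apart; this step is one of the 193 steps counted.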